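`FC(F)(F)c1cccc(/[N:5]=[CH:3]/[CH:1]=[N+:7]=[N-:2])c1`

The bond to be made is N5-N2, and none is to be broken, in the step `FC(F)(F)c1cccc(/[N:5]=[CH:3]/[CH:1]=[N+:7]=[N-:2])c1>>FC(F)(F)c1cccc(-[n:5]2[n:2][n:7][cH:1][cH:3]2)c1`. The step drawn here, read from left to right, is a ring closure of an alpha-diazoimine to a 1,2,3-triazole.

What does the reactant hold at its reacting atoms? It is one open chain. N2 is the terminal nitrogen of the diazo group and carries the formal negative charge. N7, its neighbour, carries the formal positive charge and is double-bonded to C1. C1 bears one hydrogen and a single bond to C3. C3 also bears one hydrogen and is double-bonded to N5, the imine nitrogen. N5 bears a benzene ring, and that ring has a trifluoromethyl group meta to N5.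

Which atoms have to meet? The two ends of the chain are N5 and N2, linked through C3, C1 and N7. N5 supplies the imine end and N2 the diazo end, and N5-N2 joins them.

What happens to the bonds along the chain? N5-C3 drops to a single bond. C3-C1 rises to a double bond, and C1-N7 drops to a single bond.

What is new in the product? It has a five-membered ring of three nitrogens and two carbons, closed by N5-N2. N5 now bears the benzene ring, C3 and N2, and the formal charges on N2 and N7 are gone.

Barriers from the reactant at its lowest located minimum, in electronic energy, in the gas phase, on geometries optimised at B3LYP-D3(BJ)/def2-SVP.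

+2.3 kcal/mol: by so much this step's barrier moves from B3LYP-D3(BJ)/def2-SVP, 7.6 kcal/mol, to ωB97M-V/def2-TZVP, 9.9 kcal/mol. Eight of ten of the 80 steps of its class computed alike show a move between +0.4 kcal/mol and +2.6 kcal/mol, with a median of +2.0 kcal/mol: this step lies inside that span. For a next step of this class computed alike, add the class's median to its barrier at B3LYP-D3(BJ)/def2-SVP and allow 1.6 kcal/mol either way for the barrier at ωB97M-V/def2-TZVP: the sum lay that near in eight of ten or more of the steps counted. Left as it stands, this step's 7.6 kcal/mol at B3LYP-D3(BJ)/def2-SVP lies 2.3 kcal/mol from its barrier at ωB97M-V/def2-TZVP; the class's median added gives a sum of 9.6 kcal/mol, 0.3 kcal/mol away: within the allowance. The 80 steps counted do not include this step.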